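`C[C:7]#[N+:9][S-:8].C[C:5](C)=[CH:6]CC#N>>C[C:7]1=[N:9][S:8][C@H:6](CC#N)[C:5]1(C)C`

`C[C:7]#[N+:9][S-:8].COC[CH:6]=[C:5](C)C>>COC[C@@H:6]1[S:8][N:9]=[C:7](C)[C:5]1(C)C`

One class holds both reactions shown: taken from left to right as drawn, either one is a 1,3-dipolar cycloaddition of a nitrile sulfide to an alkene.

The cyanomethyl member and the methoxymethyl member start from the same nitrile sulfide, a chain of C7, N9 and S8 with a methyl group on C7, a positive formal charge on N9 and a negative formal charge on S8. Its partner on the left-hand side of each reaction is an alkene with a C5-C6 double bond: C5 carries two methyl groups, and C6 carries one hydrogen and the group that varies. The right-hand side of each reaction holds one molecule, a five-membered ring made of C5, C6, S8, N9 and C7, with the formal charges gone. Two new bonds stand there that the left-hand side lacks, C7-C5 and S8-C6. C7-N9, a triple bond on the left, is a double bond on the right, and C5-C6 drops to a single bond. The cyanomethyl member has a cyanomethyl group on C6, and the methoxymethyl member has a methoxymethyl group there. On both sides of each reaction, that group is attached through its methylene carbon directly to C6, an atom whose bonds change; the cyano group or the methoxy oxygen stands one atom beyond that methylene.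

Right-hand side less left-hand side, taken between the separate, relaxed molecules of the two sides: that is either member's reaction energy; a difference of 1.0 kcal/mol or less is too close to call; above that, the lower reaction energy is the more negative or less positive one; the four numbers rest on the structures optimised in the gas phase; the four reaction energies are electronic energies, computed at B3LYP-D3(BJ)/def2-SVP.

In the gas phase, -41.7 kcal/mol is computed as the reaction energy of the cyanomethyl member, -43.0 kcal/mol as that of the methoxymethyl member; the methoxymethyl member's reaction energy is the lower of the two, by 1.3 kcal/mol.

For the reaction energy in a conductor-like polarizable continuum model of toluene the calculation returns -40.2 kcal/mol for the cyanomethyl member and -41.0 kcal/mol for the methoxymethyl member; the two differ by 0.8 kcal/mol: too close to call.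

The difference, the methoxymethyl member's reaction energy less the cyanomethyl member's, is what a formal exchange would cost or give: the methoxymethyl member's reaction forwards together with the cyanomethyl member's backwards.

The cyanomethyl member's reaction energy shifts by +1.5 kcal/mol between the gas phase and the conductor-like model of toluene; the methoxymethyl member's shifts by +2.0 kcal/mol: the difference goes from -1.3 kcal/mol to -0.8 kcal/mol, a change of 0.5 kcal/mol.

Within the class (1,131 counted pairs from 621 reactions), a pair's difference changes by a median of 0.4 kcal/mol, against 1.4 kcal/mol for a reaction energy alone, both as sizes; in eight pairs out of ten the change is 0.8 kcal/mol or less; a lower member can be named in the gas phase in 879 pairs: in the conductor-like model of toluene the same member is lower in 854, the other in 1, and the call is too close in 24; that count includes this pair.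

If the pair is a new one of this class, estimate the difference in the conductor-like model of toluene by the one in the gas phase; eight times out of ten the two lie within 0.8 kcal/mol; in 854 of the 879 ranked pairs the lower member stays the same; the 0.4 kcal/mol of a difference compares with 1.4 kcal/mol for a reaction energy on its own: at least double; agreement between the two settings is counted; the accuracy of the continuum model is a separate matter.

Held against that rule, this pair's difference changes by 0.5 kcal/mol, within the rule's 0.8 kcal/mol; the methoxymethyl member lies lower in the gas phase, while in the conductor-like model of toluene no lower member can be named.

How often such an estimate holds was counted on some computed cases of the class; for further cases it may hold less often.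

B3LYP-D3(BJ)/def2-SVP puts the gas-phase reaction energies too high: on the same geometries ωB97M-V/def2-TZVP gives -49.2 kcal/mol for the cyanomethyl member and -50.5 kcal/mol for the methoxymethyl member.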